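A: The forecaster's first thought on seeing `CCO[C:7]1=[CH:3][C@@H:9]([SiH3:6])[CH:2]=[CH:5]1>>CCO[C:7]1=[CH:5][C@H:2]([SiH3:6])[CH:9]=[CH:3]1` was that the silyl group would travel from C9 to C2.

B: What class of step do we have?

A: The step drawn here, read from left to right, is a [1,5]-sigmatropic shift of a silyl group around a cyclopentadiene ring.

B: And what can be read straight off the drawing?

A: The ring has five carbons in both structures. The ethoxy group sits on C7, and C9 and C2 are neighbours. Si6-C9 breaks and Si6-C2 forms. C9-C3 rises to a double bond, and so does C5-C7. C2-C5 drops to a single bond, and so does C7-C3.

B: If C9 and C2 are neighbours, what path did the forecaster have in mind?

A: The forecaster reasoned that the electronic link between them would run the long way round, through the conjugated chain with C7 at its centre. It pictured a bridged transition state with silicon roughly equidistant from C9 and C2.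

B: What part would the ethoxy group play?

A: The forecaster argued, wrongly, that C7 would lie on the node of the frontier orbital of the pentadienyl fragment; that nonbonding orbital in fact has its nodes at C3 and C5 and a large coefficient on C7. From that mistaken premise it concluded that a donor there should neither help nor hurt the delocalised transition state strongly. The barrier was expected to lie close to that of the unsubstituted parent, somewhat lowered by the ease with which silyl groups should migrate in such rings.

B: And the shape of the saddle point?

A: The forecaster reasoned that reactant and product would be of one constitutional type, so the step should be near thermoneutral. The transition state should then be essentially symmetric and central, with both silicon-carbon bonds stretched beyond a normal single bond to one common length.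

B: Then on to the calculation. Begin with the bond that breaks.

A: The path opens with Si6-C9 measuring 1.92 Å at the reactant end of the path. The saddle point has Si6-C9 measuring 2.15 Å at the transition state. The forecast of 2.25 Å for Si6-C9 came out 0.10 Å too long, which counts as a hit.

B: Now the bond that forms.

A: The path ends with Si6-C2 measuring 1.91 Å at the product end of the path. The optimised saddle point has Si6-C2 measuring 2.17 Å at the transition state. The forecast of 2.25 Å for Si6-C2 came out 0.08 Å too long, which counts as a hit.

B: Is this a genuine saddle point, and what moves in it?

A: The structure carries a single imaginary frequency of 385i cm-1. Of the stretching of the two forming and breaking bonds in the imaginary mode, Si6-C2 makes up 51%.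

B: How far have the two silicon bonds come?

A: For that question, the bond orders are of Wiberg's kind, in the IAO basis and the charges are IAO charges, at B3LYP-D3(BJ)/def2-SVP. The calculation finds an Si6-C2 bond order of 0.43 at the transition state and an Si6-C9 bond order of 0.44. Si6-C2 has made 49% of its change in bond order, and Si6-C9 has made 48% of its change in bond order. The structure also has a synchronicity of 0.99 at the transition state.

B: So what is the look of this transition state?

A: The blind forecast that the transition state would be central holds: this is a central transition state. Along the path the bonds change in one stage. Si6-C2 at the transition state, 2.17 Å, and Si6-C9, 2.15 Å, are about the same.

B: What happens in the ring itself?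

A: The two bonds that end up double stand at a C9-C3 bond order of 1.34 at the transition state and a C5-C7 bond order of 1.37. The two that end up single stand at a C2-C5 bond order of 1.33 and a C7-C3 bond order of 1.37.

B: And the charges on the two carbons that share the silyl group?

A: The calculation has a charge of -0.35 e on C9 at the reactant end of the path and a charge of -0.24 e on C9 at the transition state. The other carbon carries a charge of -0.15 e on C2 at the reactant end of the path and a charge of -0.23 e on C2 at the transition state.

B: That leaves the energy. How high is the climb?

A: Barriers are counted from the minimum at the reactant end of the path; unless something else is named they are given in electronic energy, in the gas phase, at M06-2X/def2-TZVP//B3LYP-D3(BJ)/def2-SVP. The two ends of the step are linked by a reaction energy in electronic energy between the minima at the two ends of the path at M06-2X/def2-TZVP//B3LYP-D3(BJ)/def2-SVP in the gas phase that comes to -2.4 kcal/mol. The climb itself comes out as a barrier of 11.8 kcal/mol in electronic energy above the minimum at the reactant end of the path at M06-2X/def2-TZVP//B3LYP-D3(BJ)/def2-SVP in the gas phase. The blind forecast of 27.0 kcal/mol for the barrier in electronic energy above the minimum at the reactant end of the path at M06-2X/def2-TZVP//B3LYP-D3(BJ)/def2-SVP in the gas phase came out 15.2 kcal/mol too high.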